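`C/[CH:7]=[CH:3]/[CH2:2][O:9]/[CH:8]=[CH:1]\Oc1ccccc1`

I start with the groups on the reacting atoms. C7 carries a methyl group. C1 carries a phenoxy group, bonded through its oxygen. C1 and C8 share a double bond, and C8 is bonded to O9. C3 and C7 share the other double bond. C2 is a methylene group between C3 and O9.

Here is the step as drawn: `C/[CH:7]=[CH:3]/[CH2:2][O:9]/[CH:8]=[CH:1]\Oc1ccccc1>>C[C@H:7]([CH:3]=[CH2:2])[C@H:1](Oc1ccccc1)[CH:8]=[O:9]`. I read off the changes. C1-C7 forms. O9-C2 breaks. C8-O9 rises to a double bond, and so does C2-C3. C1-C8 drops to a single bond, and so does C3-C7. C1, C8, O9, C2, C3 and C7 make up the ring of six atoms at the transition state, a boat.

The step drawn here, read from left to right, is a Claisen-type [3,3]-sigmatropic rearrangement of an allyl vinyl or allyl aryl ether, sulfide or amine.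

Now the forecaster's view, before any number. The forecaster reasoned that this shift should pass through a single transition state with no intermediate, so the path should run in one stage. The forecaster expected the carbon-oxygen cleavage to run ahead of carbon-carbon formation. It reasoned that the methyl group on C7 should stabilise the allyl side, and that the phenoxy group on C1 should stabilise the vinyl side only weakly. So O9-C2 was expected to change before C1-C7. The forecaster judged the transition state central. It reasoned that a boat should cost more than a chair. It assumed that the groups on C1 and C7 would add to that cost, and that they would also weaken the breaking bond. From this it guessed a figure for the barrier.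

I follow the path now. The level is B3LYP-D3(BJ)/def2-SVP in the gas phase, the energies are given in electronic energy and a barrier is counted from the minimum at the reactant end of the path, unless something else is named. The bond orders are of Wiberg's kind, in the IAO basis and the charges are IAO charges.

For O9-C2 and C1-C7, the point at 26% of the stretch of the path in which the bonds change has an electronic energy at B3LYP-D3(BJ)/def2-SVP in the gas phase of 25.0 kcal/mol above the minimum at the reactant end of the path, with 2.64 Å for C1-C7 (bond order 0.12), 1.92 Å for O9-C2 (0.50).

Where does the transition state lie? The transition state is reached at 44% of the stretch of the path in which the bonds change. The blind forecast that the transition state would be central holds: at the transition state the two forming and breaking bonds stand, on average, at 49% of their change in bond order; under 40% counts as early and over 60% as late, so it is central; the per cent of the stretch measures something else, the place on the way.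

How high is it? The calculation finds a 35.4 kcal/mol barrier at ωB97M-V/def2-TZVP//B3LYP-D3(BJ)/def2-SVP in the gas phase, in electronic energy, above the minimum at the reactant end of the path. Beside it stands a 27.7 kcal/mol barrier at B3LYP-D3(BJ)/def2-SVP in the gas phase, in electronic energy, above the minimum at the reactant end of the path. The blind forecast of 32.0 kcal/mol for the barrier in electronic energy above the minimum at the reactant end of the path at B3LYP-D3(BJ)/def2-SVP in the gas phase proved 4.3 kcal/mol too high.

Do the two bonds change together or one after the other? O9-C2 is half changed at 29% of the stretch of the path in which the bonds change, and C1-C7 is half changed at 64% of that stretch. On the sequence, the blind forecast that O9-C2 would change before C1-C7 along the path holds: along the path O9-C2 changes before C1-C7.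

How many stages does the path have? The forecast that the path would run in one stage holds: the path runs in one stage.

On the other slope, C1-C7 and O9-C2 are the bonds I check: the point at 97% of the stretch of the path in which the bonds change has an electronic energy at B3LYP-D3(BJ)/def2-SVP in the gas phase of 8.0 kcal/mol above the minimum at the reactant end of the path, with 1.72 Å for C1-C7 (bond order 0.85), 2.63 Å for O9-C2 (0.01).

The path goes on beyond the point at 97% of that stretch: the energy there is still 18.2 kcal/mol above the minimum at the product end of the path. The step has a reaction energy of -10.2 kcal/mol at B3LYP-D3(BJ)/def2-SVP in the gas phase, in electronic energy, between the minima at the two ends of the path.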